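`[H]/N=[C:1](/N)[C:4](=C)[C:5](O)=[O:3]`

Two bonds carry this rearrangement: C1-O3 forms and C1-C4 breaks. In the reactant `[H]/N=[C:1](/N)[C:4](=C)[C:5](O)=[O:3]` the amidine carbon C1 is attached to C4, the carbon that also bears the terminal methylene group and the carboxylic acid carbon C5. O3 is the doubly bonded oxygen of that acid group. In the product `[H]/N=[C:1](/N)[O:3][C:5](O)=[C:4]=C` the amidine carbon has left C4 and is bound to O3. As drawn, C5-O3 drops to a single bond, and C5-C4 rises to a double bond, so that C4 ends as the central carbon of two cumulated double bonds. The whole change reads `[H]/N=[C:1](/N)[C:4](=C)[C:5](O)=[O:3]>>[H]/N=[C:1](/N)[O:3][C:5](O)=[C:4]=C`. The atoms C1, C4, C5 and O3 are all that take part, and at the saddle point these reacting atoms form a ring of four atoms.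

The saddle point and the minima on both sides of it were optimised at B3LYP-D3(BJ)/def2-SVP in the gas phase; each further level enters as a single point on those geometries. A convention is needed before any energy is quoted: unless something else is named, an energy here is an electronic energy at B3LYP-D3(BJ)/def2-SVP in the gas phase, and a barrier is counted from the minimum at the reactant end of the path.

Two questions are then open. What does leaving out the dispersion correction do to the barrier of this step? And what does the passage to the other level with its own basis set do?

For the uncorrected level the calculation finds that, in electronic energy in the gas phase, the change from B3LYP-D3(BJ)/def2-SVP to B3LYP/def2-SVP//B3LYP-D3(BJ)/def2-SVP moves the barrier, counted from the minimum at the reactant end of the path, by 0.4 kcal/mol, which counts as about the same. For the remaining level, in electronic energy in the gas phase, the change from B3LYP-D3(BJ)/def2-SVP to M06-2X/def2-TZVP//B3LYP-D3(BJ)/def2-SVP raises the barrier, counted from the minimum at the reactant end of the path, by 3.8 kcal/mol.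

How high is the barrier itself in each description? The values can be set side by side: on the geometries optimised at B3LYP-D3(BJ)/def2-SVP, the saddle point's and those of the minima on both sides, the barrier in electronic energy above the minimum at the reactant end of the path in the gas phase comes to 86.5 kcal/mol at B3LYP-D3(BJ)/def2-SVP, 86.0 kcal/mol at B3LYP/def2-SVP and 90.2 kcal/mol at M06-2X/def2-TZVP.

What remains is the energy of the product minimum relative to the reactant minimum. At the geometry's own level the step has a reaction energy of 48.8 kcal/mol in electronic energy between the minima at the two ends of the path at B3LYP-D3(BJ)/def2-SVP in the gas phase. The uncorrected single points yield a reaction energy of 47.4 kcal/mol in electronic energy between the minima at the two ends of the path at B3LYP/def2-SVP//B3LYP-D3(BJ)/def2-SVP in the gas phase. The third treatment assigns to the same step a reaction energy of 45.6 kcal/mol in electronic energy between the minima at the two ends of the path at M06-2X/def2-TZVP//B3LYP-D3(BJ)/def2-SVP in the gas phase.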